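Bonds to make and break, going by `CC/[N:2]=[CH:8]/[CH:4]=[N+:7]=[N-:9]>>CC[n:2]1[cH:8][cH:4][n:7][n:9]1`: N2-N9 has to be made, and that is the whole list. As drawn, from left to right, this step is a ring closure of an alpha-diazoimine to a 1,2,3-triazole. The reactant is an open chain: an ethyl group on the imine nitrogen N2, N2 doubly bonded to C8, C8 singly bonded to C4, and at C4 the diazo unit, with N7 in the middle carrying the formal plus charge and N9 at the end carrying the formal minus charge. C8 and C4 each bear one hydrogen. N2 and N9 are the two ends of that five-atom chain. The product is a neutral five-membered ring of N2, C8, C4, N7 and N9, with the ethyl group on N2. Nothing is broken outright. In the Kekulé drawing of the ring, N2-C8 and C4-N7 each drop to a single bond and C8-C4 rises to a double bond. The formal charges on N7 and N9 are gone. Reaction energies are differences between the reactant and the product, each at its lowest located minimum; all energies are electronic energies in the gas phase; the geometries come from B3LYP-D3(BJ)/def2-SVP and stay the same at both levels. At M06-2X/def2-TZVP this step's reaction energy is -25.0 kcal/mol; at ωB97M-V/def2-TZVP it is -26.9 kcal/mol: a shift of -1.9 kcal/mol. Over 92 counted steps of this class, the shift has its median at -2.4 kcal/mol; -2.9 kcal/mol to -1.8 kcal/mol holds eight of ten; this step is among those counted and lies inside that span. For a further step in this class, the class's rule gives that step's reaction energy at ωB97M-V/def2-TZVP as the one at M06-2X/def2-TZVP less 2.4 kcal/mol, give or take 0.6 kcal/mol, that span's farthest reach from its median; the margin tells how well the one level can stand in for the other in this class, not how accurate either is. On this step: -25.0 kcal/mol less 2.4 kcal/mol gives -27.4 kcal/mol; the value computed at ωB97M-V/def2-TZVP is -26.9 kcal/mol; the two values lie 0.5 kcal/mol apart, inside the margin.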